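In the case at hand, `Fc1ccccc1[C:8]#[N+:6][S-:7].C[CH:2]=[CH2:4]>>C[C@H:2]1[S:7][N:6]=[C:8](c2ccccc2F)[CH2:4]1`, the groups on the reacting atoms can be read off the drawing. C8 carries a fluorophenyl ring, with the fluorine on the ring carbon next to the point of attachment. C8 is triply bonded to N6, which bears the formal positive charge, and N6 is joined to S7, which bears the formal negative charge. On the alkene, C2 carries a methyl group and a hydrogen, while C4 is the methylene end of the double bond. The drawing pairs these ends: C8-C4 forms between the carbon with the aromatic ring and the methylene end, and S7-C2 forms between the terminal sulfur and the carbon with the methyl group. No bond is drawn as breaking. C8-N6 is drawn triple on the left and double on the right, and C4-C2 drops to a single bond. N6 stands between S7 and C8 on both sides of the arrow. The product is drawn with a five-membered ring of one sulfur, one nitrogen and three carbons. The fluorophenyl ring stays on C8 and the methyl group on C2.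

As drawn, from left to right, this step is a 1,3-dipolar cycloaddition of a nitrile sulfide to an alkene. The path runs in one stage.

Two matters remain open in the drawing: where does the transition state lie, and how high is the barrier? Two conventions govern the answers. Barriers are counted from the complex of the two partners; unless something else is named they are given in electronic energy, in the gas phase, at B3LYP-D3(BJ)/def2-SVP. For the bonds, by bond order is meant the Wiberg bond order in the IAO basis, by charge the IAO charge.

Where does the transition state lie? The transition state comes at 36% of the stretch of the path in which the bonds change, and judged by how far the bond changes have come, the transition state is early. How high is the barrier? The calculation gives a barrier in electronic energy above the complex of the two partners at B3LYP-D3(BJ)/def2-SVP in the gas phase that comes to 11.9 kcal/mol, beside a barrier in electronic energy above the complex of the two partners at ωB97M-V/def2-TZVP//B3LYP-D3(BJ)/def2-SVP in the gas phase that comes to 14.6 kcal/mol.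

Which distances and bond orders do C8-C4 and S7-C2 show there? At 36% of the stretch of the path in which the bonds change the electronic energy at B3LYP-D3(BJ)/def2-SVP in the gas phase is 11.9 kcal/mol above the complex of the two partners, with C8-C4 at 2.24 Å (bond order 0.29), S7-C2 at 2.78 Å (0.24).

And what do C8-C4 and S7-C2 show towards the close of the stretch in which they change? At 97% of that stretch the energy is -26.3 kcal/mol, with C8-C4 at 1.56 Å (bond order 0.97), S7-C2 at 2.13 Å (0.85). At 97% of that stretch the path is not yet at its end: the energy there lies 9.6 kcal/mol above the minimum at the product end of the path. The step comes with a reaction energy of -35.9 kcal/mol in electronic energy between the minima at the two ends of the path at B3LYP-D3(BJ)/def2-SVP in the gas phase. B3LYP-D3(BJ)/def2-SVP puts this step's reaction energy too high: on the same geometries ωB97M-V/def2-TZVP gives -45.6 kcal/mol.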